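Start at the reactant end of the path, with the two partners as drawn, and keep your pencil on the labels: `CC(C)/[CH:1]=[S+:7]/[O-:3].C1CC([CH:8]=[CH2:5])C1>>CC(C)[C@@H:1]1[S:7][O:3][C@@H:8](C2CCC2)[CH2:5]1`. The step drawn here, read from left to right, is a 1,3-dipolar cycloaddition of a sulfine (a thiocarbonyl oxide) to an alkene.

Take the left-hand partner. What is bonded to what? C1 carries the isopropyl group and one hydrogen, and it is double-bonded to S7. S7 carries O3, and the drawing gives S7 a formal plus charge and O3 a formal minus charge. Now the alkene. C8 carries the cyclobutyl group, a ring of four carbons, and C5 is the methylene end of the double bond.

What has to change to reach the right-hand side? Trace the ring in the product as drawn: C1, S7, O3, C8, C5 and back to C1. That is a ring of five atoms, and the formal charges are gone. Two bonds form, C1-C5 and O3-C8. C1-S7 drops to a single bond, and C5-C8 drops to a single bond. Notice how the alkene is oriented in the drawing: the methylene end C5 is joined to C1, and C8, with its cyclobutyl group, is joined to O3.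

That leaves you with open questions, and we take each one as the path reaches it. Two conventions hold from here on. Energies are given in electronic energy at B3LYP-D3(BJ)/def2-SVP in the gas phase, unless something else is named, and a barrier is counted from the complex of the two partners. The bond orders are of Wiberg's kind, in the IAO basis and the charges are IAO charges.

Walk with me along the path now. Put your eye on the atom pairs C1 with C5 and O3 with C8: at 24% of the stretch of the path in which the bonds change the electronic energy at B3LYP-D3(BJ)/def2-SVP in the gas phase is 11.2 kcal/mol above the complex of the two partners, with C1-C5 at 2.45 Å (bond order 0.15), O3-C8 at 2.47 Å (0.11).

Where does the transition state lie? The transition state comes at 44% of the stretch of the path in which the bonds change. Judged by how far the bond changes have come, the transition state is early.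

How high is that saddle point? The calculation gives a 14.5 kcal/mol barrier in electronic energy above the complex of the two partners at B3LYP-D3(BJ)/def2-SVP in the gas phase. Right beside it stands a 21.8 kcal/mol barrier in electronic energy above the complex of the two partners at ωB97M-V/def2-TZVP//B3LYP-D3(BJ)/def2-SVP in the gas phase.

How many stages does the path have? The path has a single stage.

Do the two new bonds change together or one after the other? C1-C5 reaches half of its change at 50% of the stretch of the path in which the bonds change, and O3-C8 reaches half of its change at 60% of that stretch.

Then read C1-C5 and O3-C8 once again: at 99% of the stretch of the path in which the bonds change the electronic energy at B3LYP-D3(BJ)/def2-SVP in the gas phase is 26.6 kcal/mol below the complex of the two partners, with C1-C5 at 1.58 Å (bond order 0.99), O3-C8 at 1.61 Å (0.86).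

Careful here: the point at 99% of that stretch is not the path's end: its energy stands 13.0 kcal/mol above the minimum at the product end of the path. The whole path carries a -39.6 kcal/mol reaction energy in electronic energy between the minima at the two ends of the path at B3LYP-D3(BJ)/def2-SVP in the gas phase. A basis as small as def2-SVP describes oxidised sulfur poorly. With the geometries unchanged, a better level, ωB97M-V/def2-TZVP, gives this step a reaction energy of -34.3 kcal/mol.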